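The forecaster pictured an ethynyl group handed from one carbon to another, with a nitrogen between the two. The forecaster reasoned that the migrating carbon would have to bind both carbons at once inside a small ring.

What do the drawn structures themselves show? The reactant is `C#[C:1][C:6](=O)[N:3]=[C:5]=N` and the product is `[H]/N=[C:5](\[C:1]#C)[N:3]=[C:6]=O`. In the reactant C1 is bonded to C6, the carbon that also carries the oxygen and N3. In the product C1 is bonded to C5. Between the two pictures C6-C1 breaks and C5-C1 forms. The reacting atoms C1, C6, N3 and C5 make a ring of four atoms at the saddle point.

How high did the forecaster expect the barrier to be? The forecaster argued that a four-membered ring and a directional orbital on the migrating carbon should make the step costly. It reasoned that the oxygen on the acyl carbon would help the old bond give, and that the other carbon would readily accept the incoming group. The forecaster thought the ethynyl group should migrate well, since its pi system could interact with both carbons. These helps were expected to keep the barrier below the cost of a homolytic cleavage.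

Where did the forecaster expect the saddle point to lie? The forecaster reasoned that both partial bonds are carbon-carbon single bonds to carbons of like kind, so that the transition state should be central. It expected the two partial bonds to have almost the same length, and it guessed that the breaking one would be slightly the shorter.

What does the geometry look like at the saddle point? The calculation gives 1.83 Å for C5-C1 and 1.77 Å for C6-C1 at the transition state.

How far has each bond changed there? A word on the measures comes in here: charges are IAO charges and bond orders are Wiberg bond orders in the IAO basis, at B3LYP-D3(BJ)/def2-SVP on the data set's geometries. The calculation gives C5-C1 with a bond order of 0.49 at the transition state and C6-C1 with a bond order of 0.54. On the share of each: C5-C1 stands at 46% of its change in bond order, and C6-C1 stands at 47% of its change in bond order. The two bonds to nitrogen in the ring appear as C6-N3 with a bond order of 1.34 and N3-C5 with a bond order of 1.27.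

How are the energies counted? The convention is this: unless something else is named, an energy here is an electronic energy at B3LYP-D3/TZVP in the gas phase, and a barrier is counted from the reactant as the data set optimised it on its own. The energies are the RGD1 data set's own, at B3LYP-D3/TZVP; the set assigned the saddle point to this reaction with a trained classifier and reports no path followed from it at a DFT level; bond orders and charges are ours, at B3LYP-D3(BJ)/def2-SVP on the data set's geometries.

How high is the saddle point? The calculation gives a 49.0 kcal/mol barrier in electronic energy at B3LYP-D3/TZVP in the gas phase (above the reactant as the data set optimised it on its own).

Where does the product stand? The calculation gives a reaction energy of -9.3 kcal/mol in electronic energy at B3LYP-D3/TZVP in the gas phase (between the molecules of the two sides, each as the data set optimised it on its own). For the back reaction it gives a 58.2 kcal/mol reverse barrier in electronic energy at B3LYP-D3/TZVP in the gas phase (above the product as the data set optimised it on its own).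

What became of the guesses? On the height of the step: the blind forecast of 35.0 kcal/mol for the barrier in electronic energy at B3LYP-D3/TZVP in the gas phase (above the reactant as the data set optimised it on its own) came out 14.0 kcal/mol too low.

On the place of the saddle point: the blind forecast that the transition state would be central holds: the transition state is central.

On the forming bond: the blind forecast of 2.00 Å for C5-C1 at the transition state came out 0.17 Å too long.

On the breaking bond: the forecast of 1.95 Å for C6-C1 came out 0.18 Å too long.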